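Let us begin with what the forecaster had on the board: the structures, the two bonds that change, the level and the medium, and no number of the calculation. Here is the step as drawn: `CC(C)(C)[N:8](CCC[CH2:7][Br:6])Cc1cn(-c2cc(C(F)(F)F)nc3c(C(F)(F)F)cccc23)nn1>>CC(C)(C)[N+:8]1(Cc2cn(-c3cc(C(F)(F)F)nc4c(C(F)(F)F)cccc34)nn2)CCC[CH2:7]1.[Br-:6]`. In kind, the step is a displacement of bromide by an amine of the same chain, which closes a ring.

Reading the drawing, N8 carries a tert-butyl group, a triazolylmethyl group and a chain of four carbons, and C7 at the far end of that chain carries Br6. N8-C7 forms and C7-Br6 breaks. The product holds a five-membered ring. A neutral reactant gives a cation and a bromide anion.

The forecaster reasoned that this separation of charge should carry a penalty in the gas phase. It judged that the five-membered closure should be entropically cheap. The forecaster thought the tert-butyl group should hinder the approach of N8 to C7. It assumed that the triazolylmethyl group would slightly lower the nucleophilicity of N8. The forecaster argued that the departing bromide could be held by the triazole ring hydrogen and the methylene hydrogens next to N8. That contact should offset part of the penalty. The forecaster concluded that its barrier should come from the balance of these effects. For the geometry, it expected C7-Br6 to be stretched well beyond its normal length, because the leaving group should be substantially ionized in the gas phase. It expected the forming N8-C7 bond to be fairly advanced and slightly long, because the tert-butyl group should hinder N8.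

Now we turn to the calculation. OrbMol v2 (a neural network potential) supplied geometries and energies. For our purposes here, the scale is gas-phase free energy (1 atm, 298 K, low modes treated after Grimme), from the minimum at the start of the path.

How high is the climb? For this ring closure we read a 27.2 kcal/mol barrier. The blind forecast of 24.0 kcal/mol for the barrier came out 3.2 kcal/mol too low. The step comes with a -0.9 kcal/mol reaction energy between the minima at either end, with the products together as an ion pair. The barrier comes from a single starting conformer.

Let us look at the transition state itself. The bond orders are Wiberg values, computed with GFN2-xTB. There we find N8-C7 with a bond order of 0.31 at the saddle, beside C7-Br6 with a bond order of 0.57.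

On to the carbon-bromine bond. The reactant shows C7-Br6 of length 1.96 Å at the start of the path. The saddle point shows C7-Br6 at 2.46 Å at the saddle point. The forecast of 2.60 Å for C7-Br6 turned out 0.14 Å too long.

Then the new bond to nitrogen. The product shows N8-C7 measuring 1.53 Å at the path's end. The saddle point has an N8-C7 distance of 2.08 Å at the saddle point. The forecast of 2.03 Å for N8-C7 lay 0.05 Å too short. The potential was fitted to ωB97M-V in def2-TZVPD.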